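Here are the two reactions as drawn, the 4-acetylphenyl member and then the 3-methoxyphenyl member: `CC(=O)c1ccc([C:7](=O)[O:3]/[CH:6]=[CH:4]\[C:8](C)=[O:9])cc1>>CC(=O)c1ccc([C:7](=O)[O:9]/[C:8](C)=[CH:4]\[CH:6]=[O:3])cc1` and `COc1cccc([C:7](=O)[O:3]/[CH:6]=[CH:4]\[C:8](C)=[O:9])c1>>COc1cccc([C:7](=O)[O:9]/[C:8](C)=[CH:4]\[CH:6]=[O:3])c1`. The two reactions drawn here belong to one class: read from left to right, each is a 1,5-shift of an acyl group between the two oxygens of an enol ester of a 1,3-dicarbonyl compound.

Both reactions share one five-atom chain: O3, C6, C4, C8, O9. In each starting ester, O3 carries the acyl group, whose carbonyl carbon is C7. O3 sits on C6, which bears one hydrogen. C6 is double-bonded to C4, and the drawing puts O3 and C8 on one side of that double bond. C4 is joined to C8, a ketone carbon that carries a methyl group and O9.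

The acyl group changes oxygens: the O9-C7 bond forms and the O3-C7 bond breaks. Along the chain, C8-C4 rises to a double bond, C6-O3 rises to a double bond, O9-C8 drops to a single bond and C4-C6 drops to a single bond.

The one group that differs is the aryl ring on C7, the atom that gains one bond and loses another. The 4-acetylphenyl member has an acetyl group on that ring, para to the point where C7 is attached. The 3-methoxyphenyl member has a methoxy group on it, meta to that point. The ring stands between each of these groups and C7.

Each product is an enol ester with the acyl group on O9: C8 carries O9 and the methyl group and is double-bonded to C4, while C6 and O3 now form an aldehyde.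

One set of geometries, from B3LYP-D3(BJ)/def2-SVP, serves both levels; every barrier below is an electronic energy in the gas phase; the two barriers have one kind of zero: the reactant at its lowest located minimum; two barriers that lie 1.0 kcal/mol or less apart count as too close to call. At B3LYP-D3(BJ)/def2-SVP one finds a barrier of 18.9 kcal/mol for the 4-acetylphenyl member and of 20.8 kcal/mol for the 3-methoxyphenyl member; the 4-acetylphenyl member's is the lower by 1.9 kcal/mol. At B3LYP-D3(BJ)/def2-TZVP the barrier is 18.8 kcal/mol for the 4-acetylphenyl member and 20.4 kcal/mol for the 3-methoxyphenyl member, a gap of 1.6 kcal/mol with the 4-acetylphenyl member as the lower. The barriers move by -0.1 kcal/mol for the 4-acetylphenyl member and by -0.4 kcal/mol for the 3-methoxyphenyl member between B3LYP-D3(BJ)/def2-SVP and B3LYP-D3(BJ)/def2-TZVP; the gap between the two, counted as the 3-methoxyphenyl member's barrier less the 4-acetylphenyl member's, changes from +1.9 kcal/mol to +1.6 kcal/mol, by 0.3 kcal/mol. Across 311 counted pairs of 235 reactions in this class, the sizes of the moves have these medians: 0.3 kcal/mol for a barrier, 0.3 kcal/mol for a gap; for eight of ten gaps the move is 0.7 kcal/mol or less; counted over the 175 pairs whose gap is called at B3LYP-D3(BJ)/def2-SVP: the same order at B3LYP-D3(BJ)/def2-TZVP in 144, the other order in none, too close to call in 31; the count holds this pair too. Where a further pair of the class comes in, the gap at B3LYP-D3(BJ)/def2-TZVP is usually found within 0.7 kcal/mol of the gap at B3LYP-D3(BJ)/def2-SVP; a barrier by itself moves by 0.3 kcal/mol in the median, no further than a gap (0.3 kcal/mol); the 0.7 kcal/mol comes from the spread of the gaps' moves and holds nothing of the error of either level. With 0.3 kcal/mol, the move of this pair's gap lies within the 0.7 kcal/mol that eight of ten keep; the 4-acetylphenyl member has the lower barrier at B3LYP-D3(BJ)/def2-SVP and at B3LYP-D3(BJ)/def2-TZVP alike: the order holds.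

How often such an estimate holds was counted on some computed cases of the class; for further cases it may hold less often.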